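The benzyl member: `O=[S@:6]1[O:4][CH2:3][CH:1]=[CH:8][C@H:9]1Cc1ccccc1>>O=[S:6]=[O:4].c1ccc(C/[CH:9]=[CH:8]/[CH:1]=[CH2:3])cc1`. The 4-acetylphenyl member: `CC(=O)c1ccc([C@H:9]2[CH:8]=[CH:1][CH2:3][O:4][S@:6]2=O)cc1>>CC(=O)c1ccc(/[CH:9]=[CH:8]/[CH:1]=[CH2:3])cc1.O=[S:6]=[O:4]`. Taken from left to right as drawn, each of the two reactions is a retro-hetero-Diels-Alder loss of sulfur dioxide from a sultine to a diene.

Same core in the benzyl member and the 4-acetylphenyl member. The left-hand side is one molecule, a six-membered ring running S6, O4, C3, C1, C8, C9 and back to S6, with a double bond between C1 and C8 and a further oxygen doubly bonded to S6. The right-hand side is two molecules: sulfur dioxide, which holds S6 and O4, and an open-chain diene running C9, C8, C1, C3.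

Two bonds are gone on the right-hand side: C9-S6 breaks and C3-O4 breaks. Between the same atoms, C9-C8 rises to a double bond, C1-C3 rises to a double bond and O4-S6 rises to a double bond, while C8-C1 drops to a single bond.

One group differs, the one on C9. In the benzyl member it is a methylene carbon carrying a phenyl ring, so the ring stands one atom away from C9. In the 4-acetylphenyl member a benzene ring is bonded straight to C9, with the acetyl group on the ring carbon opposite that bond. On the left-hand side the group is on the ring carbon that also holds S6. On the right-hand side it is on C9 as the substituted end of the diene.

One definition serves both members: right-hand side less left-hand side, taken between the separate, relaxed molecules of the two sides; the same structures, optimised at B3LYP-D3(BJ)/def2-SVP, are used for both kinds of energy, and the harmonic frequencies come from that level; what is compared throughout is the reaction energy at B3LYP-D3(BJ)/def2-SVP in the gas phase; reaction energies are ranked with their signs, the more negative being the lower, and not ranked at 1.0 kcal/mol or less apart; each free energy is that of ideal gases at 1 atm and 298.15 K; where one molecule becomes two, vibration is traded for the free motion of a further molecule, and the entropy so gained puts the reaction energy in free energy below the electronic one.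

The benzyl member has a reaction energy of 16.4 kcal/mol in electronic energy, the 4-acetylphenyl member one of 11.4 kcal/mol: the 4-acetylphenyl member is lower in reaction energy by 5.0 kcal/mol.

In free energy, -0.9 kcal/mol is computed as the reaction energy of the benzyl member, -5.2 kcal/mol as that of the 4-acetylphenyl member: a difference of 4.3 kcal/mol, and the 4-acetylphenyl member lies lower.

Subtracting the benzyl member's reaction energy from the 4-acetylphenyl member's gives the energy of a formal exchange: the 4-acetylphenyl member's reaction forwards, the benzyl member's backwards.

The shifts from electronic energy to free energy are -17.3 kcal/mol (the benzyl member) and -16.6 kcal/mol (the 4-acetylphenyl member); with its sign, the difference is -5.0 kcal/mol before and -4.3 kcal/mol after the change, 0.7 kcal/mol apart.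

From 266 reactions of this class 306 pairs were formed and counted: a pair's difference changes by a median of 0.4 kcal/mol, against 16.2 kcal/mol for a reaction energy alone, both as sizes; in eight pairs out of ten the change is 0.7 kcal/mol or less; 159 pairs can be ranked in electronic energy, and in free energy the ranking is unchanged in 138, reversed in none and lost, as too close, in 21; this pair is one of the pairs counted for the class.

If a further pair from the class is to be judged, carry the difference in electronic energy over unchanged; eight times out of ten the difference in free energy lies within 0.7 kcal/mol of that; in 138 of the 159 ranked pairs the lower member stays the same; single reaction energies are shifted at least twice as much, 16.2 kcal/mol against 0.4 kcal/mol in the median; the counts compare one setting with the other and give no verdict on the harmonic treatment.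

For this pair the rule is off by 0.7 kcal/mol, a miss within the 0.7 kcal/mol that covers eight pairs in ten; the 4-acetylphenyl member stays the lower member, in electronic energy and in free energy.

How often such an estimate holds was counted on some computed cases of the class; for further cases it may hold less often.

The def2-SVP basis is too small for the bonds of oxidised sulfur. With the geometries unchanged, a better level, ωB97M-V/def2-TZVP, gives electronic reaction energies of +9.3 kcal/mol for the benzyl member and +6.2 kcal/mol for the 4-acetylphenyl member.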